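I start with the two rings as drawn. The cyclopropyl member is `c1ccc([C:9]2=[N:7][C@H:2](C3CC3)[CH2:6]2)cc1` and the cyanomethyl member is `N#CC[C@@H:2]1[CH2:6][C:9](c2ccccc2)=[N:7]1`. Each is a four-membered ring of C2, C6, C9 and N7. C9 holds the phenyl group and is double-bonded to N7. C6 is a bare methylene. C2 holds the group that varies: a cyclopropyl group in one member, a cyanomethyl group in the other. Everything else is identical.

Now the step, here for the cyclopropyl member: `c1ccc([C:9]2=[N:7][C@H:2](C3CC3)[CH2:6]2)cc1>>c1ccc([C:9](/[N:7]=[CH:2]\C2CC2)=[CH2:6])cc1`. I read off the bonds one at a time. C6-C2 breaks. C6-C9 rises to a double bond. N7-C2 rises to a double bond. C9-N7 drops to a single bond. The ring is gone, and C6 ends as a methylene end. I fix the position of the change: it sits directly on C2, an atom that loses a bond.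

What would someone forecast from the structures alone? The forecaster reasoned that C2 would pick up double-bond character and some electron deficiency during the opening. A group able to feed electrons into that developing orbital should help, and a group pulling electrons away should hinder. The forecaster pictured the cyclopropyl group as a mild donor through its bent ring bonds. The forecaster thought the cyanomethyl group would withdraw electrons through its nitrile and offer no comparable help. It expected the cyclopropyl member to have the lower barrier. It reasoned that the effect would act directly at the breaking bond and stay second-order, and it guessed the size of the gap from that.

Energies come in here. What follows is electronic energy at ωB97M-V/def2-TZVP on geometries from B3LYP-D3(BJ)/def2-SVP in the gas phase wherever nothing else is named, with each barrier counted from the reactant at its lowest located minimum. On the ordering of the two members, the blind forecast that the cyclopropyl member would have the lower barrier holds: the barrier in electronic energy above the reactant at its lowest located minimum at ωB97M-V/def2-TZVP//B3LYP-D3(BJ)/def2-SVP in the gas phase for the cyclopropyl member, 40.3 kcal/mol, is lower than that for the cyanomethyl member, 43.2 kcal/mol. The blind forecast of 2.0 kcal/mol for the gap by which the cyclopropyl member would lie below the other, both barriers taken in electronic energy above the reactant at its lowest located minimum at ωB97M-V/def2-TZVP//B3LYP-D3(BJ)/def2-SVP in the gas phase, came out 0.9 kcal/mol too small, which counts as a hit. Going from one member to the other in the calculation, the barrier in electronic energy above the reactant at its lowest located minimum at ωB97M-V/def2-TZVP//B3LYP-D3(BJ)/def2-SVP in the gas phase of the cyanomethyl member lies 2.9 kcal/mol above that of the cyclopropyl member.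

Now I look at each transition state. The bond to ask about is C6-C2, the one that ends on the carbon carrying the group. By bond order is meant the Wiberg bond order in the IAO basis, at B3LYP-D3(BJ)/def2-SVP. Setting the two saddle points side by side, the two members are about the same in the C6-C2 distance and the share of its change in bond order that C6-C2 has made, all at the transition state. Where on the path do they stand? The transition state is central in both members.

Where does the step end? The reaction energy in electronic energy between the separate, relaxed molecules of the two sides at ωB97M-V/def2-TZVP//B3LYP-D3(BJ)/def2-SVP in the gas phase for the cyanomethyl member, 5.0 kcal/mol, is higher than that for the cyclopropyl member, 0.0 kcal/mol.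

One thing remains for me to check: the pair of barriers on the optimised geometries themselves. The barrier in electronic energy above the reactant at its lowest located minimum at B3LYP-D3(BJ)/def2-SVP in the gas phase for the cyclopropyl member, 36.6 kcal/mol, is lower than that for the cyanomethyl member, 39.6 kcal/mol.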